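`O=[c:8]1[o:1][n:7][c:6](-[c:3]2ccc(-c3ccncc3)nc2)[o:9]1`

A: Start with the drawing. C6 carries a pyridine ring through C3, and that ring bears a second pyridine ring. C6 is also bonded to O9 and doubly to N7, N7 is bonded to O1, and both O1 and O9 sit on C8, which holds a carbonyl oxygen. These atoms make up a five-membered ring.

B: What becomes of it?

A: The step is `O=[c:8]1[o:1][n:7][c:6](-[c:3]2ccc(-c3ccncc3)nc2)[o:9]1>>O=[C:8]=[O:1].c1cc(-c2cc[c:3]([N:7]=[C:6]=[O:9])cn2)ccn1`.

B: Then which bonds change?

A: C3-N7 forms, while C3-C6, N7-O1 and C8-O9 break. So the pyridine ring moves from C6 to N7. C8 leaves with O1 and its carbonyl oxygen, and O1-C8 rises to a double bond. On the other fragment, C6-O9 rises to a double bond.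

B: How do you class that?

A: The step drawn here, read from left to right, is a loss of carbon dioxide from a dioxazolone to an isocyanate (the Lossen type).

B: Where do the structures come from?

A: The saddle point and the minima on both sides were optimised at B3LYP-D3(BJ)/def2-SVP. Every other level here is a single point on those structures.

B: Two questions, then. How high is the barrier, and what does each other level do to it?

A: Begin with the convention: unless something else is named, an energy here is an electronic energy at B3LYP-D3(BJ)/def2-SVP in the gas phase, and a barrier is counted from the reactant at its lowest located minimum.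

B: Take B3LYP-D3(BJ)/def2-TZVP.

A: In electronic energy in the gas phase, the change from B3LYP-D3(BJ)/def2-SVP to B3LYP-D3(BJ)/def2-TZVP//B3LYP-D3(BJ)/def2-SVP lowers the barrier, counted from the reactant at its lowest located minimum, by 4.4 kcal/mol.

B: And M06-2X/def2-TZVP?

A: In electronic energy in the gas phase, the change from B3LYP-D3(BJ)/def2-SVP to M06-2X/def2-TZVP//B3LYP-D3(BJ)/def2-SVP raises the barrier, counted from the reactant at its lowest located minimum, by 7.5 kcal/mol.

B: What are the barriers themselves, in that order of levels?

A: Keeping the structures of the saddle point and of the minima on both sides as B3LYP-D3(BJ)/def2-SVP gave them, the barrier in electronic energy above the reactant at its lowest located minimum in the gas phase is 42.3 kcal/mol at B3LYP-D3(BJ)/def2-SVP, 37.8 kcal/mol at B3LYP-D3(BJ)/def2-TZVP and 49.7 kcal/mol at M06-2X/def2-TZVP.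

B: What about the two ends of the step, with carbon dioxide and the isocyanate apart?

A: The calculation puts the step at a reaction energy of -42.2 kcal/mol in electronic energy between the separate, relaxed molecules of the two sides at B3LYP-D3(BJ)/def2-SVP in the gas phase. Next comes a reaction energy of -45.8 kcal/mol in electronic energy between the separate, relaxed molecules of the two sides at B3LYP-D3(BJ)/def2-TZVP//B3LYP-D3(BJ)/def2-SVP in the gas phase. Then stands a reaction energy of -40.5 kcal/mol in electronic energy between the separate, relaxed molecules of the two sides at M06-2X/def2-TZVP//B3LYP-D3(BJ)/def2-SVP in the gas phase.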